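Bonds to make and break in `CC(=O)[CH:2]=[N+:4]=[N-:8].C[C:9]#[C:7]Br>>CC(=O)[C@@H:2]1[N:4]=[N:8][C:7](Br)=[C:9]1C`: C2-C9 and N8-C7 form, and nothing breaks outright. C2-N4 drops to a single bond. C9-C7 goes from triple to double. N4-N8 is drawn as a double bond on both sides, so the drawings give it no change to note.

Now the two reactants, one at a time. `CC(=O)[CH:2]=[N+:4]=[N-:8]` holds the chain C2, N4, N8, with a hydrogen and an acetyl group on C2; as drawn, N4 carries the formal plus charge and N8 the formal minus charge. `C[C:9]#[C:7]Br` holds the triple bond C9-C7, with a methyl group on C9 and bromine on C7.

Which end meets which? The labels of the product settle it: C2 binds C9, the carbon with the methyl group, and N8 binds C7, the carbon with the bromine. The three chain atoms and the two alkyne carbons make up the ring of `CC(=O)[C@@H:2]1[N:4]=[N:8][C:7](Br)=[C:9]1C`, five atoms in all: C2, N4, N8, C7, C9. C2 is now a ring carbon with four single bonds, to hydrogen, the acetyl carbon, N4 and C9, and it is a stereocentre as drawn. The ring holds two double bonds, N4-N8 and C9-C7, and the formal charges of the chain are gone. None of the bond changes touches the acetyl group, the methyl group or the carbon-bromine bond, so I can leave those three out of the bookkeeping.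

C2-C9 and N8-C7 form in the same step. At the saddle point the reacting atoms form a ring of five atoms, and the carbonyl of the acetyl group is s-trans to the reacting C2-N4 double bond. How high is this saddle point?

Each number in a solvent rests on single points at the gas-phase geometries, in electronic energy at B3LYP-D3(BJ)/def2-SVP, and is set against the gas phase; the barrier is counted from the complex of the two partners; up to 0.5 kcal/mol counts as about the same. For this step the calculation gives a barrier of 23.1 kcal/mol in the gas phase. With the conductor-like model, acetonitrile raises the barrier by 0.4 kcal/mol; toluene raises it by 0.2 kcal/mol: both count as about the same as in the gas phase. With SMD, acetonitrile lowers the barrier by 0.6 kcal/mol; toluene lowers it by 0.6 kcal/mol. Between the conductor-like model and SMD the barrier differs most for acetonitrile: by 1.0 kcal/mol, SMD's being the lower. Charges are IAO charges. The labelled atoms are C2, the carbon with the acetyl group, N4 and N8 of the chain, and the alkyne carbons C9 and C7; at them C2-C9 and N8-C7 form, C2-N4 drops to a single bond, and C9-C7 goes from triple to double. Signs aside, the labelled atoms bear 0.20 e less charge at the transition state than at the reactant end of the path. In every 100 steps computed alike whose labelled atoms bear over 0.10 e less charge, signs aside, at the transition state, acetonitrile in the conductor-like model lowers the barrier in 31, raises it in 33 and leaves it about the same in 36: this step belongs to the 36 with about the same barrier; in SMD acetonitrile lowers this step's barrier.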